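One molecule, `[CH2:5]=[N+:6]([O-:3])C1CC1`, carries a cyclopropyl group on its positively charged nitrogen N6; that nitrogen also bears the negatively charged oxygen O3 and a double bond to the methylene carbon C5. The other molecule, `[CH2:4]=[N:2]COC`, has a methylene carbon, C4, doubly bonded to the nitrogen N2, and N2 bears a methoxymethyl group. With labels on the reacting atoms, the reaction as drawn is `C1CC1[N+:6](=[CH2:5])[O-:3].COC[N:2]=[CH2:4]>>COC[N:2]1[O:3][N:6](C2CC2)[CH2:5][CH2:4]1`.

The step drawn here, read from left to right, is a 1,3-dipolar cycloaddition of a nitrone to an imine. This way round is one of two ways in which these two partners could add; calculation alone does not settle which way such partners take in an experiment.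

In the nitrone, O3 and C5 are the two ends of a three-atom unit with N6 in the middle; in the imine, C4 and N2 are the two atoms of the double bond. Two bonds form: C5-C4 joins the two methylene carbons, and O3-N2 joins the negatively charged oxygen to the imine nitrogen. C5-N6 drops to a single bond, and C4-N2 drops to a single bond. The product, `COC[N:2]1[CH2:4][CH2:5][N:6](C2CC2)[O:3]1`, has a new five-membered ring in which O3 stands between the two nitrogens. N2 now bears three single bonds, to the methoxymethyl group, C4 and O3; N6 bears three single bonds, to the cyclopropyl group, C5 and O3; the formal charges on N6 and O3 are gone.

The two barriers told here count from the separated molecules; in this class two molecules meet at the saddle point; all at B3LYP-D3(BJ)/def2-SVP, geometries and harmonic frequencies too, as ideal gases at 298.15 K and 1 atm each. This step's numbers are for its endo transition state. Zero-point energy, thermal enthalpy and entropy all change on the way up; the first two changes, and minus the temperature times the third, make the electronic barrier a free energy of activation. On this step a correction of +14.2 kcal/mol links the electronic barrier, 18.1 kcal/mol, to the barrier in free energy, 32.3 kcal/mol. Taken alone the entropy term amounts to +13.3 kcal/mol; joining two freely moving molecules into one unit at the saddle point trades translation and rotation for vibration. Over 65 counted steps of the class: a median correction of +15.0 kcal/mol, +14.4 kcal/mol to +15.8 kcal/mol for four in five; this step's correction lies under that range. On a further step of the class add 15.0 kcal/mol to the electronic barrier and keep a margin of 0.8 kcal/mol: that held in at least four of five counted steps. The rule's answer for this step is 33.1 kcal/mol, the calculated barrier 32.3 kcal/mol; they part by 0.8 kcal/mol: inside the margin; the margin is the greater distance from the median to an end of the range, so a step past the end nearer the median may still fall inside it.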